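The question is which end of the azide `CS(=O)(=O)N=[N+]=[N-]` bonds to which carbon of the allene `C=C=C`, and what separates the two orientations.

Start with the groups on the reacting atoms. In the labelled azide `CS(=O)(=O)[N:9]=[N+:3]=[N-:8]` the methylsulfonyl group sits on N9, N3 is the middle nitrogen with the formal positive charge, and N8 is the terminal nitrogen, with the formal negative charge and no substituent. In the labelled allene `C=[C:4]=[CH2:1]` C4 is the middle carbon, double-bonded to both neighbours and carrying no hydrogen, and C1 is a methylene end.

Two orientations can be drawn. One path goes by the name substituted carbon at substituted nitrogen: `CS(=O)(=O)[N:9]=[N+:3]=[N-:8].C=[C:4]=[CH2:1]>>C=[C:4]1[N:9](S(C)(=O)=O)[N:3]=[N:8][CH2:1]1`. Here N9-C4 and N8-C1 form, and the product is `C=[C:4]1[CH2:1][N:8]=[N:3][N:9]1S(C)(=O)=O`, with the sulfonyl-bearing nitrogen joined to the ring carbon that keeps the exocyclic methylene. The other path, substituted carbon at terminal nitrogen, forms N9-C1 and N8-C4 and leads to `C=[C:4]1[CH2:1][N:9](S(C)(=O)=O)[N:3]=[N:8]1`, where N8 is joined to that carbon and the sulfonyl-bearing nitrogen to the ring methylene. Each product holds a ring of five atoms. In each, C4-C1 drops to a single bond, and so does N9-N3.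

The forecaster reasoned that the sulfonyl group would withdraw electron density from the azide and make N8 its most electrophilic site. N9 should be the less electrophilic end. In the allene the forecaster pictured the occupied pi electron density at C1 and the electrophilic site at C4. The forecaster reasoned that matched polarities would bond N8 to C1 and N9 to C4. The rival path would pair electrophilic N8 with electrophilic C4, and the forecaster judged that this mismatch would decide the matter. The forecaster expected that the substituted carbon at substituted nitrogen path would have the lower barrier, and it guessed a size for the gap as well.

Here the level is ωB97M-V/def2-TZVP//B3LYP-D3(BJ)/def2-SVP in the gas phase, energies are told in electronic energy and a barrier is measured from the separated molecules, save where something else is named. On the order of the two barriers, the blind forecast that the substituted carbon at substituted nitrogen path would have the lower barrier holds: the barrier in electronic energy above the separated molecules at ωB97M-V/def2-TZVP//B3LYP-D3(BJ)/def2-SVP in the gas phase on the substituted carbon at substituted nitrogen path, 21.1 kcal/mol, is lower than that on the substituted carbon at terminal nitrogen path, 22.3 kcal/mol. The blind forecast of 3.0 kcal/mol for the gap by which the substituted carbon at substituted nitrogen path would lie below the other, both barriers taken in electronic energy above the separated molecules at ωB97M-V/def2-TZVP//B3LYP-D3(BJ)/def2-SVP in the gas phase, came out 1.8 kcal/mol too large, which counts as a hit. In the calculation, the substituted carbon at substituted nitrogen path is favoured over the substituted carbon at terminal nitrogen path, of the paths computed, and the barrier in electronic energy above the separated molecules at ωB97M-V/def2-TZVP//B3LYP-D3(BJ)/def2-SVP in the gas phase of the substituted carbon at terminal nitrogen path lies 1.2 kcal/mol above that of the substituted carbon at substituted nitrogen path.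

What distinguishes the two transition states? In both, the reacting atoms form a ring of five atoms. Charges are IAO charges and bond orders are Wiberg bond orders in the IAO basis, at B3LYP-D3(BJ)/def2-SVP. The transition state is early in both paths. The two paths are about the same in the mean share of their change in bond order that the two forming bonds have made, the charge on N9 and the charge on N8, all at the transition state.

The next question is the balance between the two forming bonds. On that balance, the synchronicity at the transition state of the substituted carbon at substituted nitrogen path, 0.82, is smaller than that at the transition state of the substituted carbon at terminal nitrogen path, 0.98. For the path with N8 on the substituted carbon, N8-C4 and N9-C1 are about equally far along at the transition state of the substituted carbon at terminal nitrogen path.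

The allene carbons come next. For these atoms, the calculation has C4 with a charge of 0.07 e at the transition state of the substituted carbon at substituted nitrogen path beside C1 with a charge of -0.32 e. Its rival has C4 with a charge of 0.00 e at the transition state of the substituted carbon at terminal nitrogen path beside C1 with a charge of -0.26 e.

Two comparisons remain, one for the whole reaction and one for the barriers at the level of the geometries. For the whole reaction, the reaction energy in electronic energy between the separate, relaxed molecules of the two sides at ωB97M-V/def2-TZVP//B3LYP-D3(BJ)/def2-SVP in the gas phase on the substituted carbon at substituted nitrogen path, -39.9 kcal/mol, is higher than that on the substituted carbon at terminal nitrogen path, -41.3 kcal/mol. For the level of the geometries, the barrier in electronic energy above the separated molecules at B3LYP-D3(BJ)/def2-SVP in the gas phase on the substituted carbon at substituted nitrogen path, 14.3 kcal/mol, is lower than that on the substituted carbon at terminal nitrogen path, 16.0 kcal/mol.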